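`O=c1o[cH:8][cH:6][cH:3][c:7]1Cl.c1coc([C:5]#[CH:4])c1`

Which bonds does the step below make and change, and what stands at the atoms that react? Chlorine sits on C7 of the pyrone, next to the lactone carbonyl carbon, the ring oxygen sits on C8, the furan ring sits on C5 of the alkyne, and C4 is the terminal alkyne carbon: `O=c1o[cH:8][cH:6][cH:3][c:7]1Cl.c1coc([C:5]#[CH:4])c1>>O=C1O[C@@H:8]2[CH:6]=[CH:3][C@@:7]1(Cl)[C:5](c1ccco1)=[CH:4]2`. The step drawn here, read from left to right, is a Diels-Alder reaction of a 2-pyrone with an alkyne.

The left side holds two molecules. One is a six-membered lactone ring with a chlorine substituent, and the other is a five-membered furan ring with an ethynyl group. The right side holds one molecule, a bridged bicycle. Three bridges of two atoms each join its two bridgeheads, C7 and C8, and both bridgeheads are drawn as stereocentres.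

Two bonds form. C7-C5 joins the chlorine-bearing carbon to the furan-bearing carbon, and C8-C4 joins the two carbons that each carry a hydrogen. The drawing shows no bond broken outright, and the other changes are changes of bond order. In the pyrone ring, C7-C3 is a double bond, and it drops to a single bond. C6-C8 is also a double bond there, and it drops to a single bond. C3-C6, the single bond joining those two, rises to a double bond. C5-C4 is a triple bond in the alkyne and stands as a double bond in the product.

Throughout this class two molecules become one; a single level serves throughout, B3LYP-D3(BJ)/def2-SVP in the gas phase, for geometries and harmonic frequencies too; for both reaction energies the reactant side's energy is taken off the product side's: a difference between the separate, relaxed molecules of the two sides. This step's reaction energy: -36.6 kcal/mol in electronic energy, -32.8 kcal/mol with zero-point energy; the correction is +3.8 kcal/mol. Zero-point energy is what vibrations hold even at absolute zero; one molecule made from two has more vibrations than the two had together. Over all 22,029 computed steps in which two molecules become one, whatever their class, none larger than 28 non-hydrogen atoms, +4.5 kcal/mol is the median correction, and from +3.4 kcal/mol to +5.6 kcal/mol lie four in five; a step of an unknown class can go by this: add 4.5 kcal/mol to its electronic reaction energy, give or take 1.1 kcal/mol. That count is mostly of cycloadditions, though, and a whole class of any kind can lie outside its margin. For the 389 steps counted in this class alone the correction has a median of +4.1 kcal/mol and spans +3.7 kcal/mol to +4.6 kcal/mol in four cases of five; the step told here stands inside that range. With the class known, add 4.1 kcal/mol to a further step's electronic reaction energy to get the one with zero-point energy, with a margin of 0.5 kcal/mol, that range's farthest reach from its median; both margins are on the correction between the two kinds of energy, neither on the level's own error. On this step, by the count of molecules alone, -36.6 kcal/mol plus 4.5 kcal/mol gives -32.1 kcal/mol, 0.7 kcal/mol from the computed -32.8 kcal/mol: inside the count's margin of 1.1 kcal/mol. The class's rule yields -36.6 kcal/mol plus 4.1 kcal/mol, that is -32.5 kcal/mol, and leaves 0.3 kcal/mol to the computed -32.8 kcal/mol: inside the class's margin of 0.5 kcal/mol; the nearer estimate is the class's.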